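In the alcohol `[OH:4][CH2:3]C(F)F`, C3 carries a difluoromethyl group, the hydroxyl oxygen O4 with its hydrogen H4, and the hydrogen H3. In the ketone `COC(OC)[C:9](=[O:5])C(F)F`, the carbonyl carbon C9 carries a second difluoromethyl group and a dimethoxymethyl group. The partner ketone `[O:5]=[C:9](c1c(F)c(F)c(F)c(F)c1F)C(F)F` differs in one place: a pentafluorophenyl ring stands on C9 in place of the dimethoxymethyl group. The varied group therefore sits directly on an atom that takes up a new bond. The reaction of the dimethoxymethyl member as drawn is `FC(F)[CH2:3][OH:4].COC(OC)[C:9](C(F)F)=[O:5]>>FC(F)[CH:3]=[O:4].COC(OC)[C@@H:9](C(F)F)[OH:5]`. H3-C9 and H4-O5 form, H3-C3 and O4-H4 break, C3-O4 rises to a double bond and C9-O5 drops to a single bond.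

From the structures, the barrier should depend on how electrophilic C9 is and on how well the carbonyl fragment could accommodate negative charge. The forecaster reasoned that the dimethoxymethyl group would withdraw electrons through its two oxygens but could not delocalize charge. The forecaster argued that the pentafluorophenyl ring would pull harder through its five fluorines and could also take charge into the ring. The forecaster judged that the two ortho fluorines would push the ring out of conjugation with the carbonyl, so that the inductive pull should dominate. The forecaster also expected the ring to bind the alcohol more tightly ahead of the transition state. The forecaster concluded that the pentafluorophenyl member would have the lower barrier, and it also guessed the size of the gap.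

Unless the sentence names something else, read every energy as electronic energy at ωB97M-V/def2-TZVP on geometries from B3LYP-D3(BJ)/def2-SVP in the gas phase and every barrier as measured from the separated molecules. The blind forecast that the pentafluorophenyl member would have the lower barrier does not hold: the barrier in electronic energy above the separated molecules at ωB97M-V/def2-TZVP//B3LYP-D3(BJ)/def2-SVP in the gas phase for the dimethoxymethyl member, 28.1 kcal/mol, is lower than that for the pentafluorophenyl member, 31.1 kcal/mol. The blind forecast of 2.0 kcal/mol for the gap by which the pentafluorophenyl member would lie below the other, both barriers taken in electronic energy above the separated molecules at ωB97M-V/def2-TZVP//B3LYP-D3(BJ)/def2-SVP in the gas phase, came out 5.0 kcal/mol too large. The barrier in electronic energy above the separated molecules at ωB97M-V/def2-TZVP//B3LYP-D3(BJ)/def2-SVP in the gas phase of the dimethoxymethyl member lies 3.0 kcal/mol below that of the pentafluorophenyl member.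

Now the transition states. Bond orders are Wiberg bond orders in the IAO basis, at B3LYP-D3(BJ)/def2-SVP. The transition state is central in both members. The bond to ask about next is H3-C9, the new bond on the atom that bears the varied group. The dimethoxymethyl member shows an H3-C9 distance of 1.33 Å at the transition state of the dimethoxymethyl member, and the pentafluorophenyl member shows an H3-C9 distance of 1.36 Å at the transition state of the pentafluorophenyl member. Turning to the other three bonds, the two members are about the same in the H4-O5 distance, the H3-C3 distance, the O4-H4 distance, the mean share of their change in bond order that the four forming and breaking bonds have made and the synchronicity, all at the transition state. At the transition state of the pentafluorophenyl member, H3-C9, H4-O5, H3-C3 and O4-H4 are about equally far along. For the transfer of H3, at the transition state of the dimethoxymethyl member, H3-C3 and H3-C9 are about equally far along. For the transfer of H4, H4-O5 and O4-H4 are about equally far along at the transition state of the dimethoxymethyl member.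

The step ends with the aldehyde `O=CC(F)F` beside the alcohol `COC(OC)[C@H](O)C(F)F` or `O[C@H](c1c(F)c(F)c(F)c(F)c1F)C(F)F`. For the two sides of the reaction, the reaction energy in electronic energy between the separate, relaxed molecules of the two sides at ωB97M-V/def2-TZVP//B3LYP-D3(BJ)/def2-SVP in the gas phase for the pentafluorophenyl member, -0.1 kcal/mol, and that for the dimethoxymethyl member, 0.0 kcal/mol, are about the same. In a second pair of barriers, the barrier in electronic energy above the separated molecules at B3LYP-D3(BJ)/def2-SVP in the gas phase for the pentafluorophenyl member, 20.4 kcal/mol, is higher than that for the dimethoxymethyl member, 16.4 kcal/mol.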